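`Fc1cc(F)cc([C:5]2=[CH:1][C:6](=[O:9])[C:3](=[O:2])[O:7]2)c1`

Notes to self, starting from the groups: on the reactant side C5 carries an aryl ring with two fluorine atoms, both meta to the ring carbon bonded to C5; C1 carries one hydrogen; and C6 and C3 are neighbouring carbonyl carbons, with O9 on C6 and O2 on C3. The step as drawn: `Fc1cc(F)cc([C:5]2=[CH:1][C:6](=[O:9])[C:3](=[O:2])[O:7]2)c1>>Fc1cc(F)cc([C:5]([CH:1]=[C:6]=[O:9])=[O:7])c1.[C-:3]#[O+:2]`. The step drawn here, read from left to right, is a loss of carbon monoxide from a furan-2,3-dione to an alpha-oxoketene.

The left side is one molecule, a five-membered ring of four carbons and one oxygen, with two adjacent carbonyl groups and one double bond in the ring. The right side is two molecules: the open-chain ketene, which has an aryl ketone at one end, and carbon monoxide. Two bonds break, O7-C3 and C3-C6. Both are bonds to C3, and C3 and O2 make up the whole of the carbon monoxide. The right side has no bond between atoms that are unbonded on the left; what is new there lies in the orders of bonds between atoms already joined. O7-C5, a single ring bond on the left, rises to a double bond, the carbonyl of the ketone. C1-C5 drops to a single bond. C6-C1 rises to a double bond. The open chain runs from the aryl ring through C5 and C1 to C6 and O9, with O7 on C5 and C6 doubly bonded to both C1 and O9. C3-O2 is double on the left and triple on the right, where the drawing puts a formal negative charge on C3 and a formal positive charge on O2.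

Each reaction energy is taken between the separate, relaxed molecules of the two sides; the comparison is of electronic energies in the gas phase; the geometries come from B3LYP-D3(BJ)/def2-SVP and stay the same at both levels. For this step the calculation gives a reaction energy of 21.3 kcal/mol at B3LYP-D3(BJ)/def2-SVP and of 13.2 kcal/mol at ωB97M-V/def2-TZVP; the shift is -8.1 kcal/mol. Over 350 counted steps of this class, the median shift is -8.0 kcal/mol and eight of ten fall between -8.7 kcal/mol and -6.3 kcal/mol; this step, one of those counted, lies inside that span. Given a further step of the class, take 8.0 kcal/mol off the value at B3LYP-D3(BJ)/def2-SVP, and the result estimates that step's reaction energy at ωB97M-V/def2-TZVP; 1.7 kcal/mol is the margin, as far as that span reaches from the median; it is the shift's spread that the margin measures: how near either level comes to the true value is another matter. Applied to this step, the rule turns 21.3 kcal/mol into 13.3 kcal/mol (less 8.0 kcal/mol); at ωB97M-V/def2-TZVP the calculation gives 13.2 kcal/mol, a gap of 0.1 kcal/mol, inside the margin.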